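Take the reactant end of the path, before any bond has started to change. The reaction as drawn is `O=CC/[C:3]([CH2:8]C=O)=[O+:6]/[O-:5]>>O=CC/[C:3](=[CH:8]\C=O)[O:6][OH:5]`. The left side is the carbonyl oxide `O=CCC(CC=O)=[O+][O-]`, and the right side is `O=C/C=C(\CC=O)OO`, which carries a hydroperoxy group on a carbon-carbon double bond. As drawn, from left to right, this step is a 1,4-shift of a hydrogen from the syn alkyl group of a carbonyl oxide to its end oxygen.

In the carbonyl oxide, C3 is double-bonded to O6, which carries the formal positive charge, and O6 is singly bonded to O5, which carries the formal negative charge. Besides O6, C3 holds two carbon groups, drawn alike: each is a methylene carbon bearing a formyl group. One of these methylene carbons is C8, which holds H8, another hydrogen and a formyl group. C8 therefore stands between C3 and the carbon of its formyl group. The other group on C3 carries no label, and none of its bonds changes in the drawing: its methylene carbon keeps both hydrogens and its formyl group.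

The atom that moves is H8. It starts on C8 and ends on O5, and the atoms that link those two positions are C8, C3, O6 and O5, in that order along the chain. H8-C8 breaks and H8-O5 forms. C8-C3 rises to a double bond, and C3-O6 drops to a single bond. O6 and O5 stay bonded to one another, so the chain on C3 now runs through O6 and O5 to H8. The formal charges on O6 and O5 are gone on the right side, where every atom is drawn neutral. C8 is left with one hydrogen and its formyl group, and that formyl group now sits directly on the new double bond. Both formyl groups pass through the step with their carbon-oxygen double bonds as drawn.

The saddle point has the s-cis shape: the non-reacting carbonyl group on C8 has its oxygen on the same side of its bond to C8 as the forming double bond C8-C3. The path was followed from this saddle point down to both ends. How far along that path does the saddle point lie, and where does that place this step among the steps of its class?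

Energies are electronic, at B3LYP-D3(BJ)/def2-SVP in the gas phase, counted from the minimum at the reactant end of the path; how far a bond has come means the share made of its change in Wiberg bond order between the path's two ends. 9.9 kcal/mol is the barrier, -25.2 kcal/mol the reaction energy. The saddle point in numbers: H8-O5 1.39 Å (bond order 0.34) and H8-C8 1.32 Å (bond order 0.52). On the mean the two forming and breaking bonds have come 39% of their way at the saddle point; the 54 steps of its class computed alike show a median of 44%, eight of ten between 42% and 48%: this step lies under the lower end of that span. Halved at the median of their reaction energies, -17.3 kcal/mol, these steps show a median of 43% at the saddle points of the more downhill half and of 46% in the other half: 3 points apart, the more downhill half the less far along, but step by step the tie is weak (a correlation of +0.27 between reaction energy and progress; under +0.50): in this class the two halves do not part clearly; this step is of the more downhill half. Beside two other classes computed alike, from the most downhill on, each with its median reaction energy and the median of how far the bonds have come at its saddle points: 277 steps of the kind a 1,3-dipolar cycloaddition of a diazo compound to an alkyne: -44.4 kcal/mol, 26%; this step's own class, 54 steps: -17.3 kcal/mol, 44%; 389 steps of the kind a cheletropic loss of carbon monoxide from a cyclic ketone to a diene: +28.9 kcal/mol, 58%. Eight of ten or more of the steps of this step's class keep within 4 points of its median; allow for as much on a next step of the class.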